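`[Pd+:1]<-1([CH2:6][CH2:5]c2cc(-c3c4nc([nH]c4ccn3)N)[nH]c2)<-[P:4](C)(C)CCC[P:3]1(C)C`

The organic partner is a substituted ethyl group, bound to Pd1 through its end carbon C6, while C5 carries a pyrrole ring that in turn bears an amino-substituted imidazopyridine. The step is drawn here: `[Pd+:1]<-1([CH2:6][CH2:5]c2cc(-c3c4nc([nH]c4ccn3)N)[nH]c2)<-[P:4](C)(C)CCC[P:3]1(C)C>>[PdH+:1]<-1<-2(<-[CH:5](=[CH2:6]2)c2c[nH]c(-c3nccc4c3nc([nH]4)N)c2)<-[P:3](C)(CCC[P:4]1(C)C)C` What happens here is the loss of a beta hydrogen from a cationic palladium alkyl to the metal. An arrow shows a ligand atom that lends electrons to the metal, and arrows from neighbouring carbons stand together for one side-on hold. Pd1 carries C6, P3 and P4. At the start Pd1 bears bis(dimethylphosphino)propane. At the start H5 and C5 are held by Pd1 in an agostic contact that is not drawn. By the drawing, Pd1-H5 forms, and C5-H5 breaks; C5 joins Pd1 as part of the bound alkene. At the start C6 stands across Pd1 from P3, at the end the former H5 from P4; forms with the ligands rearranged were left out. The complex is a cation with one charge, computed without a counterion. The neural network potential OrbMol v2 produced geometries and energies.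

The forecaster, who had the drawing, the type of step and a note on the start but no number, began from the vacant site on Pd1, reasoning that donation from the C5-H5 bond had already stretched it and paid for much of the approach. No ligand had to leave and no site had to open, so it pictured only a short slide of H5 from C5 onto the metal. It judged the chelating diphosphine a strong donor that made the metal rich enough to push electrons into the carbon-hydrogen antibonding orbital, while the positive charge kept the metal electrophilic and somewhat stabilised the start. The electron-rich pyrrole on the secondary C5 seemed to it to steady the charge building there and to conjugate with the forming alkene, yet also to strengthen the donation in the start, so these effects partly cancelled, and the distant fused heteroaryl group mattered little. It added a small cost for H5 ending opposite a phosphorus and settled on a small barrier. It pictured a late saddle point, with Pd1-H5 almost a terminal hydride and C5-H5 well stretched, and the flat energy surface left that last length the least certain.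

OrbMol v2 approximates ωB97M-V/def2-TZVPD, and a small network trained at this level on like steps corrected its electronic energies. Zero-point energy is missing from the electronic energies, and a hydrogen moves in this step. The measure is gas-phase electronic energy, from the starting form. The computation shows an activation barrier of 4.2 kcal/mol. The barrier comes from one starting conformer. For the barrier the guess came to 4.0 kcal/mol, 0.2 kcal/mol too low. End minus start is -0.1 kcal/mol, too little to call one the lower. Pd1-C5 is 2.34 Å in the starting form and 2.29 Å at the top of the barrier. Pd1-C6 is 2.03 Å in the starting form, 2.14 Å at the top of the barrier and 2.32 Å in the final form. At the top of the barrier C6-C5 comes to 1.42 Å; it is 1.50 Å in the starting form and 1.37 Å in the final form. Pd1-P4 is 2.24 Å in the starting form, 2.32 Å at the top of the barrier and 2.36 Å in the final form, and Pd1-P3 is 2.35 Å in the starting form, 2.29 Å at the top of the barrier and 2.23 Å in the final form. C5-H5 passes from 1.19 Å in the starting form to 1.67 Å at the top of the barrier, and for C5-H5 at the transition state the guess was 1.55 Å, 0.12 Å too short. At the top of the barrier Pd1-H5 is 1.60 Å, in the final form 1.57 Å, and on Pd1-H5 in the transition state the forecaster said 1.61 Å, which is 0.01 Å too long.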